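In the reaction `C[C:9]#[C:2]C.C[B:8](Br)[Br:3]>>C/[C:9](=[C:2](\C)[Br:3])[B:8](C)Br`, a methyl group sits on each carbon of the triple bond, C9 and C2, and the three-coordinate boron B8 carries a methyl group and two bromine atoms, one of them Br3. The step drawn here, read from left to right, is a haloboration of an alkyne, boron and the halogen adding to one side over four centres. The alkyne is symmetric as drawn, and the labels C9 and C2 alone tell its carbons apart. C9-B8 forms, C2-Br3 forms and B8-Br3 breaks, so Br3 passes from B8 to C2. The triple bond C9-C2 of the alkyne is a double bond in the product. There C9 bears a methyl group and B8, C2 bears a methyl group and Br3, and B8 and Br3 stand cis across C9-C2, as do the two methyl groups. Nothing was optimised in a solvent model: the gas-phase geometries are kept, and the energy in such a model is computed on them as they are; as its zero a barrier has the separated molecules; one level serves throughout, B3LYP-D3(BJ)/def2-SVP, and the energies are electronic. The barrier of this step is 6.1 kcal/mol in the gas phase, 4.0 kcal/mol in a conductor-like polarizable continuum model of toluene, and the shift is -2.1 kcal/mol. Looking at all 87 counted steps of this class, the median shift of the barrier is -1.9 kcal/mol; eight of ten lie between -3.0 kcal/mol and -0.9 kcal/mol; this step is one of the counted; it lies within that span. As for a further step of this class, the barrier in the gas phase less 1.9 kcal/mol serves as the estimate of the one in the conductor-like model of toluene, the margin being 1.1 kcal/mol, the span's greatest distance from the median; no error of a continuum model is in that margin, only the spread of the shift; the margin of this class is larger than half of its median shift (1.1 kcal/mol against 1.9 kcal/mol): in eight of ten counted steps the barrier shifts the same way, by -3.0 kcal/mol at one end and -0.9 kcal/mol at the other, so the class gives the direction and not the size. With this step's own numbers the rule reads 6.1 kcal/mol less 1.9 kcal/mol, or 4.2 kcal/mol; the calculation in the conductor-like model of toluene gives 4.0 kcal/mol, a distance of 0.2 kcal/mol, inside the margin; with nothing taken off the gap would be 2.1 kcal/mol.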